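`O=[C:3]1[CH2:1]/[C:7](=C\c2ccoc2)[O:9]1`

At the reacting atoms, C3 carries a carbonyl oxygen, C1 carries two hydrogens, and C7 carries an exocyclic double bond to a carbon that bears a furan ring, in the step `O=[C:3]1[CH2:1]/[C:7](=C\c2ccoc2)[O:9]1>>O=[C:3]=[CH2:1].C(c1ccoc1)=[C:7]=[O:9]`. As drawn, from left to right, this step is a [2+2] cycloreversion of a 4-alkylidene beta-lactone to two ketenes. The reactant `O=[C:3]1[CH2:1]/[C:7](=C\c2ccoc2)[O:9]1` is one molecule built on a four-membered lactone ring. Its furan ring is attached through a ring carbon that is not adjacent to the furan oxygen. The product side holds two molecules: the unsubstituted ketene `[CH2:1]=[C:3]=O` and the furan-bearing ketene `[O:9]=[C:7]=Cc1ccoc1`. In the reactant, O9 is the ester oxygen that links the carbonyl carbon C3 to the alkene carbon C7, and C1 is the methylene carbon between C3 and C7. C1-C7 breaks, and C3-O9 breaks; these are the two opposite edges of the ring, one between carbons and one between carbon and oxygen. C1-C3 rises to a double bond. O9-C7 rises to a double bond. C1 becomes the methylene end of the unsubstituted ketene, with C3 as its central carbon and the former carbonyl oxygen as its oxygen. C7 becomes the central carbon of the furan-bearing ketene, and O9, once the ring oxygen, becomes its oxygen. Both reaction energies are taken between the separate, relaxed molecules of the two sides, the reactant side's energy being taken off the product side's; energies, geometries and harmonic frequencies alike come from B3LYP-D3(BJ)/def2-SVP, gas phase; the class is one in which one molecule becomes two. For this step the calculation gives a reaction energy of 29.7 kcal/mol in electronic energy and of 24.4 kcal/mol with zero-point energy: its correction is -5.3 kcal/mol. Splitting one molecule into two turns some vibrations into free motion; each vibration holds zero-point energy even at absolute zero, and the product side carries less of that energy. Over all 8,144 computed steps in which one molecule becomes two, whatever their class, none larger than 24 non-hydrogen atoms, the corrections centre on a median of -3.8 kcal/mol, with four in five between -5.0 kcal/mol and -2.4 kcal/mol; for a step whose class is not counted, that gives: electronic reaction energy less 3.8 kcal/mol, margin 1.4 kcal/mol. In this one class 54 steps are counted: median correction -4.9 kcal/mol, four fifths of them between -5.3 kcal/mol and -4.5 kcal/mol; this step's own correction lies at the lower end of that range. The reaction energy with zero-point energy of a further step of this class is estimated by its electronic reaction energy less 4.9 kcal/mol, the margin being 0.4 kcal/mol (how far that range reaches from its median); the margins told here describe the correction's spread, not the reaction energy's accuracy. Worked on this step, the rule by the count of molecules gives 25.9 kcal/mol; computed: 24.4 kcal/mol; 1.5 kcal/mol apart, outside the count's margin of 1.4 kcal/mol. With the class known, 29.7 kcal/mol less 4.9 kcal/mol comes to 24.8 kcal/mol, which leaves 0.4 kcal/mol to the computed 24.4 kcal/mol, inside the class's margin of 0.4 kcal/mol; on this step the class's rule is the closer of the two.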